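Take the step as drawn, `CC(=O)[N-:1]/[N+:9](C)=[N:3]/C.C/[CH:4]=[CH:2]/OC(F)(F)F>>CC(=O)[N:1]1[N:9](C)[N:3](C)[C@@H:2](OC(F)(F)F)[C@@H:4]1C`: the bonds to make are N3-C2 and N1-C4. No bond on the drawing is cut outright. N3-N9 drops to a single bond, and C2-C4 drops to a single bond. On the left, N1 carries an acetyl group and a formal negative charge, N9 carries a methyl group and a formal positive charge, and N3 carries a methyl group. On the alkene, C4 bears a methyl group and C2 bears the trifluoromethoxy group. N1, N9, N3, C2 and C4 end up joined in a five-membered ring.

The step drawn here, read from left to right, is a 1,3-dipolar cycloaddition of an azimine to an alkene.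

The saddle point of this step has the exo shape. It and the minima on both sides were optimised at B3LYP-D3(BJ)/def2-SVP, and every other level here is a single point on those geometries. As someone who plans reactions from such numbers, I have three plain questions. How high is the barrier? How far does that number differ from level to level? What does the reaction energy come to at each level?

What follows is electronic energy at B3LYP-D3(BJ)/def2-SVP in the gas phase wherever nothing else is named, with each barrier counted from the separated molecules.

I take the shifts ahead of the barriers themselves, one level at a time. The first level shares the functional of the geometry's own level and carries another basis set. Set against B3LYP-D3(BJ)/def2-SVP, B3LYP-D3(BJ)/6-31G(d)//B3LYP-D3(BJ)/def2-SVP moves the barrier, counted from the separated molecules, by 0.7 kcal/mol, which counts as about the same, both in electronic energy in the gas phase. The second level differs from the geometry's own level in both functional and basis set. Set against B3LYP-D3(BJ)/def2-SVP, ωB97X-D/6-311+G(d,p)//B3LYP-D3(BJ)/def2-SVP raises the barrier, counted from the separated molecules, by 5.7 kcal/mol, both in electronic energy in the gas phase. The third level shares its functional with the second and carries a basis set of its own. Set against B3LYP-D3(BJ)/def2-SVP, ωB97X-D/def2-TZVP//B3LYP-D3(BJ)/def2-SVP raises the barrier, counted from the separated molecules, by 9.1 kcal/mol, both in electronic energy in the gas phase.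

Now the barriers, in the same order of levels, with the geometry's own level at the head. The calculation starts from a barrier of 4.7 kcal/mol in electronic energy above the separated molecules at B3LYP-D3(BJ)/def2-SVP in the gas phase. Next comes a barrier of 5.4 kcal/mol in electronic energy above the separated molecules at B3LYP-D3(BJ)/6-31G(d)//B3LYP-D3(BJ)/def2-SVP in the gas phase. After it stands a barrier of 10.4 kcal/mol in electronic energy above the separated molecules at ωB97X-D/6-311+G(d,p)//B3LYP-D3(BJ)/def2-SVP in the gas phase. The fourth value is a barrier of 13.8 kcal/mol in electronic energy above the separated molecules at ωB97X-D/def2-TZVP//B3LYP-D3(BJ)/def2-SVP in the gas phase.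

Now the reaction energies, in that same order. At the head stands a reaction energy of -46.3 kcal/mol in electronic energy between the separate, relaxed molecules of the two sides at B3LYP-D3(BJ)/def2-SVP in the gas phase. Next comes a reaction energy of -44.7 kcal/mol in electronic energy between the separate, relaxed molecules of the two sides at B3LYP-D3(BJ)/6-31G(d)//B3LYP-D3(BJ)/def2-SVP in the gas phase. Then comes a reaction energy of -48.6 kcal/mol in electronic energy between the separate, relaxed molecules of the two sides at ωB97X-D/6-311+G(d,p)//B3LYP-D3(BJ)/def2-SVP in the gas phase. The list closes with a reaction energy of -45.1 kcal/mol in electronic energy between the separate, relaxed molecules of the two sides at ωB97X-D/def2-TZVP//B3LYP-D3(BJ)/def2-SVP in the gas phase. Endo and exo go by the alkene's methyl group here, and not by its ether group.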